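One bond has to be made and two have to be broken in `CC(C)C[CH2:4][CH2:8][O:6][CH:1]=[O:3]>>CC(C)C[CH:4]=[CH2:8].[O:6]=[CH:1][OH:3]`: H4-O3 forms, while H4-C4 and C8-O6 break. As drawn, from left to right, this step is an ester pyrolysis (syn elimination of an acid from a carboxylic or carbonic ester). The reactant `CC(C)C[CH2:4][CH2:8][O:6][CH:1]=[O:3]` is a neutral formate ester. Its formyl carbon C1 carries one hydrogen, a double bond to the carbonyl oxygen O3 and a single bond to the ester oxygen O6. O6 is joined to C8, a methylene carbon, and C8 is joined to C4, a second methylene carbon. Besides H4, C4 bears one further hydrogen and a third methylene group, and that group leads to a methine carbon with two methyl groups. The branch stands outside the set of reacting atoms, and C4 and C8 carry no substituent other than the chain and the ester oxygen. H4 and O3 belong to the same molecule, so the hydrogen passes from C4 to the carbonyl oxygen within the ester, and no second molecule takes part. At the saddle point the reacting atoms form a ring of six atoms: H4, O3, C1, O6, C8 and C4. Cleavage of C8-O6 splits the ester into two neutral molecules. C4-C8 rises to a double bond in the terminal alkene `[CH2:8]=[CH:4]CC(C)C`, where C8 is now a methylene end and C4 bears one hydrogen and the rest of the chain. O6-C1 rises to a double bond and C1-O3 drops to a single bond in formic acid `[O:6]=[CH:1][OH:3]`, where O3 now bears the former H4 and C1 keeps its own hydrogen. Counted from the reactant at its lowest located minimum: electronic energies, gas phase, geometries from B3LYP-D3(BJ)/def2-SVP throughout. This step's barrier reads 49.1 kcal/mol at B3LYP-D3(BJ)/def2-SVP and 47.7 kcal/mol at B3LYP-D3(BJ)/def2-TZVP, a move by -1.4 kcal/mol. Among the 151 steps of its class computed alike the median move is -1.1 kcal/mol; between -1.7 kcal/mol and 0.0 kcal/mol lie eight of ten: this step lies inside that span. For a next step of this class computed alike: add the class's median to the barrier at B3LYP-D3(BJ)/def2-SVP and allow for 1.1 kcal/mol: in eight of ten or more of these steps the sum lay that near the barrier at B3LYP-D3(BJ)/def2-TZVP. On this step itself 49.1 kcal/mol with the median added gives 48.0 kcal/mol, 0.3 kcal/mol from the 47.7 kcal/mol at B3LYP-D3(BJ)/def2-TZVP: within that allowance; without the median added the miss is 1.4 kcal/mol; this step is one of the 151 steps counted.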